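`C/[N+:4]([O-:8])=[CH:1]/c1ccccc1Cl.[CH:2]#[CH:3]>>C[N:4]1[O:8][CH:3]=[CH:2][C@H:1]1c1ccccc1Cl`

`C/[CH:1]=[N+:4](/C)[O-:8].[CH:2]#[CH:3]>>C[C@@H:1]1[N:4](C)[O:8][CH:3]=[CH:2]1`

The pair shown is made of two reactions of a single class: each time, from left to right as drawn, a 1,3-dipolar cycloaddition of a nitrone to an alkyne.

The single change between the two structures is the group on C1: a 2-chlorophenyl ring in the 2-chlorophenyl member, a methyl group in the methyl member. The left-hand side of each reaction holds two molecules. One is a nitrone, in which C1 is double-bonded to N4, N4 carries a positive formal charge, a methyl group and O8, and O8 carries a negative formal charge. The other is the alkyne, with C2 and C3 joined by a triple bond. The right-hand side holds one neutral molecule, built on a five-membered ring of C1, C2, C3, O8 and N4. Two bonds form: C1-C2 and O8-C3. C1-N4 drops to a single bond, and C2-C3, drawn triple on the left, is a double bond on the right. The formal charges on N4 and O8 are gone. The changed group sits directly on C1 on both sides: on the left, C1 is the carbon double-bonded to N4; on the right, it is the ring carbon between N4 and C2. In the 2-chlorophenyl member, the chlorine stands on the ring carbon adjacent to the one bonded to C1.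

At neither level is a structure relaxed again: reactants and products stand as optimised at B3LYP-D3(BJ)/def2-SVP; both reaction energies are defined alike: the difference between the separate, relaxed molecules of the two sides, with the left-hand side subtracted; lower means more negative or less positive, and a lower member is named only where the two differ by more than 1.0 kcal/mol; neither the kind of energy nor the medium changes: each number is an electronic reaction energy in the gas phase.

At B3LYP/def2-SVP the reaction energy of the 2-chlorophenyl member is -40.1 kcal/mol and that of the methyl member -44.7 kcal/mol; the difference comes to 4.6 kcal/mol, and the lower value belongs to the methyl member.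

The reaction energies at B3LYP-D3(BJ)/def2-SVP are -46.0 kcal/mol (the 2-chlorophenyl member) and -49.4 kcal/mol (the methyl member); the methyl member's reaction energy is the lower of the two, by 3.4 kcal/mol.

The methyl member's reaction energy less the 2-chlorophenyl member's equals the energy of an exchange on paper, in which the methyl member's reaction runs forwards and the 2-chlorophenyl member's backwards.

As the level changes, the 2-chlorophenyl member's reaction energy shifts by -5.9 kcal/mol, the methyl member's by -4.7 kcal/mol; the difference was -4.6 kcal/mol and becomes -3.4 kcal/mol: a change of 1.2 kcal/mol.

The count for this class covers 482 pairs built from 461 reactions: this change of level shifts a reaction energy by 6.6 kcal/mol and the difference within a pair by 0.6 kcal/mol, median sizes; in eight pairs out of ten the difference changes by at most 1.2 kcal/mol; ranking is possible at B3LYP/def2-SVP for 345 pairs: at B3LYP-D3(BJ)/def2-SVP the ranking comes out the same in 291, opposite in 1, too close to call in 53; this pair is one of the pairs counted for the class.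

For one more pair from the class, the difference at B3LYP/def2-SVP serves as the estimate at B3LYP-D3(BJ)/def2-SVP, to within 1.2 kcal/mol eight times out of ten; the lower member stays the lower in 291 of 345 pairs that can be ranked; a difference changes by 0.6 kcal/mol in the median, a reaction energy on its own shifts by 6.6 kcal/mol: at least twice as much; agreement between the two settings is counted; the accuracy of either level is a separate matter.

This pair: a change of 1.2 kcal/mol in the difference, within the 1.2 kcal/mol that covers eight pairs in ten; at B3LYP/def2-SVP as at B3LYP-D3(BJ)/def2-SVP, the lower reaction energy belongs to the methyl member.

How often such an estimate holds was counted on some computed cases of the class; for further cases it may hold less often.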